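Notes on this one, groups on the drawing: `Fc1ccccc1[C@@H:8]1[CH2:3][C:2](C(F)(F)F)=[N:7]1>>Fc1ccccc1/[CH:8]=[N:7]\[C:2](C(F)(F)F)=[CH2:3]`. C8 carries a phenyl ring with a fluorine ortho to the attachment point, plus one hydrogen, and it is the only stereocentre. C2 carries the trifluoromethyl group and no hydrogen. C3, the carbon between them, is a plain methylene with two hydrogens. N7 carries nothing outside the ring and is bonded to both C2 and C8. The reactant is a four-membered ring with one nitrogen and one carbon-nitrogen double bond in it. That double bond is C2-N7, which puts the trifluoromethyl group on a doubly bonded carbon and the aryl group on a saturated one. The one bond drawn as broken is C3-C8: it breaks, and the ring opens to a chain. N7-C8 rises to a double bond. C8 is now a doubly bonded carbon with its stereocentre gone, and the new double bond is drawn with the aryl group and C2 on the same side. C3-C2 rises to a double bond, which leaves C3 as a methylene end. C2-N7 drops to a single bond.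

A card (the numbers of one class's reactions, counted together) of this reaction's class rests on 40 reactions that we have computed ourselves; each is, as drawn, a four-electron ring opening of a 1-azetine; without exception they start from a 1-azetine with a trifluoromethyl group at position 2 and a group at position 4; for each the path counted is the one that forms the new carbon-nitrogen double bond in the (Z) form. At ωB97M-V/def2-TZVP//B3LYP-D3(BJ)/def2-SVP in the gas phase, all energies are electronic; a barrier counts from the minimum at the reactant end of the path. Half of the card's barriers lie under 39.2 kcal/mol, half over it; the middle eight tenths reach from 36.0 kcal/mol to 41.2 kcal/mol. The card's test on itself: each member is left out in turn and given the median of the others; the mean absolute error is 1.6 kcal/mol, and 72% of the estimates lie within two kcal/mol. For this reaction the estimate, the median of the other members, is 39.2 kcal/mol. For this reaction the calculation gives a barrier of 39.7 kcal/mol. The range of eight in ten of the card's barriers has this one inside it. By 0.5 kcal/mol the estimate is too low: a miss smaller than the card's mean error, 1.6 kcal/mol. At the saddle point, the card has C3-C8 between 2.13 Å and 2.16 Å in eight of ten reactions and estimates 2.15 Å; calculated: 2.15 Å.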